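First, the structures: `COC(=O)[CH-:2][S@+:8](C)[CH2:5][C:6](F)=[CH2:1]>>COC(=O)[C@H:2]([CH2:1][C:6](F)=[CH2:5])[S:8]C`. The forecaster reasoned that the ester group on C2 would delocalize the negative charge of the ylide. That delocalization should lower the energy of the reactant and make C2 a weaker nucleophile, and the barrier should then be somewhat higher than for an unstabilized sulfur ylide. The forecaster argued that the fluorine on C6 would withdraw electrons inductively. C1 should then be a slightly better acceptor for the incoming carbanion, which should help offset the deactivation by the ester group. The forecaster judged that these two effects would fix the height of the barrier.

The step drawn here, read from left to right, is a [2,3]-sigmatropic rearrangement of an allylic sulfonium or ammonium ylide. The drawing puts a formal negative charge on C2 and a formal positive charge on S8. S8 is bonded to C2, to a methyl group and to the methylene carbon C5 of the fluorinated allyl chain. C1-C2 forms and C5-S8 breaks, while C1-C6 drops to a single bond and C6-C5 rises to a double bond. In the neutral sulfide on the right, S8 is bonded to the methyl group and to C2, and the fluorine remains on C6.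

The forecaster pictured C1-C2 at the transition state as a partly formed bond in a pericyclic ring. The forecaster pictured C5-S8 as stretched beyond a normal single bond yet still interacting. The forecaster reasoned that both partial bonds would stand roughly midway between their reactant and product values, and that the transition state would be central.

How high is the barrier? The level is ωB97M-V/def2-TZVP//B3LYP-D3(BJ)/def2-SVP in the gas phase and the energies are given in electronic energy, unless something else is named; a barrier is counted from the minimum at the reactant end of the path. For the climb from the ylide, the calculation gives an 8.6 kcal/mol barrier in electronic energy above the minimum at the reactant end of the path at ωB97M-V/def2-TZVP//B3LYP-D3(BJ)/def2-SVP in the gas phase. The blind forecast of 20.0 kcal/mol for the barrier in electronic energy above the minimum at the reactant end of the path at ωB97M-V/def2-TZVP//B3LYP-D3(BJ)/def2-SVP in the gas phase was 11.4 kcal/mol too high. The whole step comes with a reaction energy in electronic energy between the minima at the two ends of the path at ωB97M-V/def2-TZVP//B3LYP-D3(BJ)/def2-SVP in the gas phase that comes to -40.5 kcal/mol.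

The geometry of the new bond comes next. The optimised structures have C1-C2 at 1.54 Å at the product end of the path and C1-C2 at 2.74 Å at the transition state. The forecast of 2.25 Å for C1-C2 was 0.49 Å too short. For the breaking bond, the path has C5-S8 at 1.96 Å at the reactant end of the path and C5-S8 at 2.30 Å at the transition state. The forecast of 2.45 Å for C5-S8 was 0.15 Å too long, which counts as a hit.

What do the electrons do at the saddle point? The charges are IAO charges and the bond orders are of Wiberg's kind, in the IAO basis, at B3LYP-D3(BJ)/def2-SVP. The two bonds drawn as forming and breaking show a C1-C2 bond order of 0.17 at the transition state and a C5-S8 bond order of 0.42. Along the allyl chain, the computed structure has a C6-C5 bond order of 1.28 and a C1-C6 bond order of 1.64. The sulfur atom carries a charge of 0.74 e on S8 at the reactant end of the path and a charge of 0.56 e on S8 at the transition state. The ylide carbon carries a charge of -0.60 e on C2 at the reactant end of the path and a charge of -0.48 e on C2 at the transition state.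

How far has each bond travelled? C1-C2 has covered 14% of the way to its product bond order, and C5-S8 has covered 40% of the way to its product bond order. At the transition state, C1-C2 is less advanced than C5-S8. On average the two forming and breaking bonds stand at 27% of their change in bond order at the transition state, with a synchronicity of 0.51 at the transition state. The blind forecast that the transition state would be central does not hold: this is an early transition state.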